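The bonds to be made and broken are named by the labelled atoms of this reaction: `C[Si](C)(C)C[C:6]1=[CH:3][O:5][C:7]1(C)C>>C[Si](C)(C)C[C:6](=[C:7](C)C)[CH:3]=[O:5]`. The step drawn here, read from left to right, is a four-electron ring opening of a 2H-oxete. One sigma bond has to be broken, O5-C7, and the remaining changes lie in the bonds between atoms that are already joined. The reactant is a four-membered ring of one oxygen and three carbons, with one carbon-carbon double bond. C3 bears a hydrogen and is joined to O5 and, by that double bond, to C6. C7 bears two methyl groups and is joined to O5 and C6. C6 also bears the trimethylsilylmethyl group, a methylene that links it to a silicon carrying three methyl groups. O5-C7 breaks. C3-C6 drops to a single bond. C3-O5 rises to a double bond. C6-C7 rises to a double bond. The product is an open-chain aldehyde: C3 is the aldehyde carbon and O5 its oxygen, and the aldehyde carbon is attached to C6.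

Every barrier is taken from the reactant at its lowest located minimum; the barriers told here are electronic energies, all at B3LYP-D3(BJ)/def2-SVP; the structures are the gas-phase ones throughout, and a solvent model is laid on them in single-point calculations. For this step the calculation gives a barrier of 25.9 kcal/mol in the gas phase and of 24.8 kcal/mol in a conductor-like polarizable continuum model of toluene: the change of medium shifts the barrier by -1.1 kcal/mol. With 318 steps of this class counted, eight of ten shifts lie from -1.3 kcal/mol to -0.4 kcal/mol, around a median of -0.9 kcal/mol; this step, itself counted, lies within that span. If a further step of this class is in question, the class's rule gives that step's barrier in the conductor-like model of toluene as the one in the gas phase less 0.9 kcal/mol; the margin on that is 0.5 kcal/mol (so far does the span reach from its median); what the margin covers is the shift's spread among the counted steps, not a model's error; more than half of the median shift is margin here (0.5 kcal/mol of 0.9 kcal/mol): the direction carries to a further step, the size much less so. With this step's own numbers the rule reads 25.9 kcal/mol less 0.9 kcal/mol, or 25.0 kcal/mol; in the conductor-like model of toluene the calculation finds 24.8 kcal/mol, and that leaves 0.2 kcal/mol, inside the margin; had nothing been taken off, 1.1 kcal/mol would lie between the two.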